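`c1ccc([N-:3][N+:6]#[CH:7])cc1.COB(OC)[C:2]#[CH:5]`

Consider what the drawn structures place on the reacting atoms. In one molecule a phenyl ring stands on N3, N3 is bonded to N6, and N6 is joined by a triple bond to C7, a carbon that carries a hydrogen. N3 bears the formal negative charge and N6 the formal positive one. In the other molecule C2 and C5 are joined by a triple bond; C2 carries boron with its two methoxy groups, and C5 carries a hydrogen. The step is drawn as `c1ccc([N-:3][N+:6]#[CH:7])cc1.COB(OC)[C:2]#[CH:5]>>COB(OC)[c:2]1[cH:7][n:6][n:3](-c2ccccc2)[cH:5]1`. As drawn, from left to right, this step is a 1,3-dipolar cycloaddition of a nitrile imine to an alkyne.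

Two bonds form, C7-C2 and N3-C5. The product has a ring of five atoms, C2, C7, N6, N3 and C5, with the phenyl ring on N3 and the boron group on C2. At the saddle point the reacting atoms form a ring of five atoms. That saddle point and the minima on both sides were optimised at B3LYP-D3(BJ)/def2-SVP, and each other level discussed here is a single point on those structures. Two questions are open. How high is the barrier to this ring closure, and what is the energy difference between the two sides? A third question concerns the size of the differences between one level and another for this saddle point.

What follows is electronic energy at B3LYP-D3(BJ)/def2-SVP in the gas phase wherever nothing else is named, with each barrier counted from the separated molecules. The calculation finds a barrier above the separated molecules, in electronic energy at B3LYP-D3(BJ)/def2-SVP in the gas phase that comes to 3.2 kcal/mol. Across the whole step stands a reaction energy between the separate, relaxed molecules of the two sides, in electronic energy at B3LYP-D3(BJ)/def2-SVP in the gas phase that comes to -105.5 kcal/mol.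

Two of the single-point levels share a functional and differ in basis set, and they can be taken as a pair. The first of them yields a barrier above the separated molecules, in electronic energy at PBE0-D3(BJ)/def2-SVP//B3LYP-D3(BJ)/def2-SVP in the gas phase that comes to 2.5 kcal/mol. Beside it stands a reaction energy between the separate, relaxed molecules of the two sides, in electronic energy at PBE0-D3(BJ)/def2-SVP//B3LYP-D3(BJ)/def2-SVP in the gas phase that comes to -116.7 kcal/mol. From B3LYP-D3(BJ)/def2-SVP to PBE0-D3(BJ)/def2-SVP//B3LYP-D3(BJ)/def2-SVP the barrier, counted from the separated molecules, moves by 0.7 kcal/mol, which counts as about the same; both barriers are in electronic energy in the gas phase. The second of the pair arrives at a barrier above the separated molecules, in electronic energy at PBE0-D3(BJ)/def2-TZVP//B3LYP-D3(BJ)/def2-SVP in the gas phase that comes to 4.1 kcal/mol. Its partner number is a reaction energy between the separate, relaxed molecules of the two sides, in electronic energy at PBE0-D3(BJ)/def2-TZVP//B3LYP-D3(BJ)/def2-SVP in the gas phase that comes to -110.4 kcal/mol. From B3LYP-D3(BJ)/def2-SVP to PBE0-D3(BJ)/def2-TZVP//B3LYP-D3(BJ)/def2-SVP the barrier, counted from the separated molecules, moves by 0.9 kcal/mol, which counts as about the same; both barriers are in electronic energy in the gas phase.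

The next pair differs in functional and in basis set at once, so neither difference can be separated from the other here. One member contributes a barrier above the separated molecules, in electronic energy at ωB97X-D/def2-SVP//B3LYP-D3(BJ)/def2-SVP in the gas phase that comes to 6.1 kcal/mol. For the whole step it has a reaction energy between the separate, relaxed molecules of the two sides, in electronic energy at ωB97X-D/def2-SVP//B3LYP-D3(BJ)/def2-SVP in the gas phase that comes to -114.7 kcal/mol. From B3LYP-D3(BJ)/def2-SVP to ωB97X-D/def2-SVP//B3LYP-D3(BJ)/def2-SVP the barrier, counted from the separated molecules, rises by 2.9 kcal/mol; both barriers are in electronic energy in the gas phase. The other member contributes a barrier above the separated molecules, in electronic energy at ωB97M-V/def2-TZVP//B3LYP-D3(BJ)/def2-SVP in the gas phase that comes to 6.4 kcal/mol. For the whole step it has a reaction energy between the separate, relaxed molecules of the two sides, in electronic energy at ωB97M-V/def2-TZVP//B3LYP-D3(BJ)/def2-SVP in the gas phase that comes to -107.7 kcal/mol. From B3LYP-D3(BJ)/def2-SVP to ωB97M-V/def2-TZVP//B3LYP-D3(BJ)/def2-SVP the barrier, counted from the separated molecules, rises by 3.2 kcal/mol; both barriers are in electronic energy in the gas phase.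

One level remains, and it stands alone in both its functional and its basis set. There the calculation arrives at a barrier above the separated molecules, in electronic energy at M06-2X/6-31G(d)//B3LYP-D3(BJ)/def2-SVP in the gas phase that comes to 5.0 kcal/mol. Across the step comes a reaction energy between the separate, relaxed molecules of the two sides, in electronic energy at M06-2X/6-31G(d)//B3LYP-D3(BJ)/def2-SVP in the gas phase that comes to -112.2 kcal/mol. From B3LYP-D3(BJ)/def2-SVP to M06-2X/6-31G(d)//B3LYP-D3(BJ)/def2-SVP the barrier, counted from the separated molecules, rises by 1.8 kcal/mol; both barriers are in electronic energy in the gas phase.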